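The forecaster saw the structures and the bonds that change. It saw no number of the calculation. I write the step down as it saw it: `O=C(N[C@@H](COc1c(C)cccc1C)C)[C@@H]1C([N:3](CCC[CH2:4][Br:5])C(C)(C1)C)(C)C>>c1(OC[C@H](NC([C@@H]2C(C)(C)[N+:3]3(C(C)(C)C2)[CH2:4]CCC3)=O)C)c(cccc1C)C.[Br-:5]`.

What happens here is a displacement of bromide by an amine of the same chain, which closes a ring.

I read the drawing. N3 stands in a ring and carries a chain of four carbons. C4 is the terminal carbon of that chain, and it bears Br5. N3-C4 forms. C4-Br5 breaks. In the reactant N3 is neutral, with three bonds to carbon. In the product N3 has four bonds to carbon and a positive formal charge, and bromide is the anion. The new ring in the product has five atoms. Two methyl groups sit on each ring carbon next to N3.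

What would one say from that alone? The forecaster reasoned that charge would have to separate with nothing around to stabilise it. It judged that this would raise the barrier. It thought the tether would help, since it would hold N3 near C4. The forecaster judged the four methyl groups the main penalty on the barrier. It thought the electron-rich nitrogen would work against that penalty. For the lengths, the forecaster expected C4-Br5 to be strongly stretched at the transition state. It expected N3-C4 to be fairly advanced, and the methyl groups should keep that bond somewhat longer than for an unhindered amine.

Now I go to the calculation. Behind coordinates and energies stands the neural network potential OrbMol v2. The scale is gas-phase free energy (low modes after Grimme, 298 K, 1 atm), from the path's first minimum, save where noted.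

I want the height of the step before anything else. The step shows a barrier that comes to 31.6 kcal/mol. The blind guess of 27.0 kcal/mol for the barrier proved 4.6 kcal/mol too low. I also write down a reaction energy of 4.0 kcal/mol between the two end minima, where the products remain together as an ion pair. The barrier comes from one starting conformer.

On to the geometry. I take the forming bond now. The computed structure has an N3-C4 length of 2.05 Å in the transition state. The guess of 2.07 Å for N3-C4 was 0.02 Å too long. Beside that I put N3-C4 measuring 1.52 Å at the end of the path.

Bond orders are my next check. The Wiberg bond orders are those of GFN2-xTB. For the forming bond I get a bond order of 0.34 for N3-C4 at the saddle. For the breaking bond I get a bond order of 0.54 for C4-Br5.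

The length of the breaking bond remains. The computation yields C4-Br5 at 1.95 Å in the path's first minimum. Against that I set C4-Br5 measuring 2.51 Å at the saddle. The forecast of 2.60 Å for C4-Br5 was 0.09 Å too long. The potential mimics ωB97M-V with def2-TZVPD. The reaction energy is uphill only because nothing solvates the ions in the gas phase: in a polar solvent such a ring closure runs downhill, to the ammonium salt.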